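The bonds that have to be made and broken are named by the atom labels of `C[CH2:5][OH:6].C[C@H](C1CCC1)[CH:4]=[O:1]>>C[CH:5]=[O:6].C[C@H](C1CCC1)[CH2:4][OH:1]`. As drawn, from left to right, this step is an uncatalysed transfer of two hydrogens from an alcohol to a carbonyl group. Two bonds form, H5-C4 and H6-O1, and two break, H5-C5 and O6-H6. The alcohol is ethanol, `C[CH2:5][OH:6]`: C5 carries O6, a methyl group and two hydrogens, one of them H5, and O6 carries H6. The carbonyl partner is the aldehyde `C[C@@H]([CH:4]=[O:1])C1CCC1`, in which C4 carries O1, one hydrogen and a stereocentre. That stereocentre bears a methyl group, a hydrogen and a cyclobutyl ring of four carbons. H5 passes from C5 to C4, and H6 passes from O6 to O1. C5-O6 rises to a double bond, and C4-O1 drops to a single bond. The products are acetaldehyde, `C[CH:5]=[O:6]`, in which C5 bears a methyl group and one hydrogen, and the alcohol `C[C@@H]([CH2:4][OH:1])C1CCC1`, in which C4 bears the former H5 beside the hydrogen it already had and O1 bears the former H6. Neither side of the reaction carries a formal charge. A barrier is counted from the separated molecules; every barrier here is an electronic energy at B3LYP-D3(BJ)/def2-SVP; nothing was optimised in a solvent model: the gas-phase geometries are kept, and the energy in such a model is computed on them as they are. For this step a barrier of 19.1 kcal/mol in the gas phase stands beside one of 20.3 kcal/mol in a conductor-like polarizable continuum model of toluene, and the shift is +1.2 kcal/mol. Among the steps counted for the class, 249 in all, the median shift of the barrier is +1.4 kcal/mol; eight of ten lie between +1.0 kcal/mol and +1.7 kcal/mol; this step is one of the counted; it lies within that span. For a further step that belongs to this class, the class's rule gives that step's barrier in the conductor-like model of toluene as the one in the gas phase plus 1.4 kcal/mol, plus or minus 0.4 kcal/mol, the span's greatest distance from the median; the margin speaks of the shift alone and leaves open whether the continuum model is right. Worked through for this step, 19.1 kcal/mol plus 1.4 kcal/mol equals 20.5 kcal/mol, beside 20.3 kcal/mol computed in the conductor-like model of toluene, and that leaves 0.2 kcal/mol, inside the margin; the barrier in the gas phase, left as it is, lies 1.2 kcal/mol from the value computed in the conductor-like model of toluene. On the same geometries the more reliable ωB97M-V/def2-TZVP gives this step a gas-phase barrier of 27.4 kcal/mol.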